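Faced with `NC(=O)[C:3]([CH2:1][O:9][CH:5]=[CH2:4])=[CH2:2]>>NC(=O)[C:3](=[CH2:1])[CH2:2][CH2:4][CH:5]=[O:9]`, the forecaster thought of one cyclic reorganization of bonds, with no intermediate and no charged species along the way.

The step drawn here, read from left to right, is a Claisen-type [3,3]-sigmatropic rearrangement of an allyl vinyl or allyl aryl ether, sulfide or amine.

On the left side, O9 joins C1 of the allyl part to C5 of the vinyl part, and C5 carries the terminal C4. C3 is the central allyl carbon, with C1 and C2 on either side of it, and it bears the carboxamide group. Going to the right side, C4-C2 forms and O9-C1 breaks. C5-O9 rises to a double bond and C1-C3 rises to a double bond, while C4-C5 drops to a single bond and C3-C2 drops to a single bond. The reacting atoms form a ring of six atoms. The shape at the saddle point is a boat: the six atoms of that ring lie roughly as in the boat form of cyclohexane, not as in its chair form.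

The forecaster reasoned that the carboxamide group on C3 would conjugate with the double bond forming between C1 and C3. It expected this to lower the barrier a little compared with the unsubstituted system. The forecaster judged the chair to be the comfortable geometry for this rearrangement. The forecaster reasoned that the boat would force the two fragments to stack eclipsed and would cost more than the chair. The forecaster concluded that a barrier for the chair plus a penalty for the boat would give its figure for the climb. The forecaster pictured the breaking carbon-oxygen bond as stretched past a normal single bond but still present. The forecaster pictured the forming carbon-carbon bond as still long. The forecaster assumed that the event should be reasonably synchronous. It concluded that the transition state would sit near the middle of the path.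

Now for the calculation, and for the energy of the step. Barriers are counted from the reactant at its lowest located minimum; unless something else is named they are given in electronic energy, in the gas phase, at ωB97M-V/def2-TZVP//B3LYP-D3(BJ)/def2-SVP. For the whole change from left to right, the calculation has a -18.0 kcal/mol reaction energy in electronic energy between the separate, relaxed molecules of the two sides at ωB97M-V/def2-TZVP//B3LYP-D3(BJ)/def2-SVP in the gas phase. Getting over the top costs a barrier in electronic energy above the reactant at its lowest located minimum at ωB97M-V/def2-TZVP//B3LYP-D3(BJ)/def2-SVP in the gas phase that comes to 35.6 kcal/mol. The blind forecast of 33.0 kcal/mol for the barrier in electronic energy above the reactant at its lowest located minimum at ωB97M-V/def2-TZVP//B3LYP-D3(BJ)/def2-SVP in the gas phase lies 2.6 kcal/mol under the calculated value.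

Next come the two bonds that the drawing marks as changing. Take the carbon-oxygen bond: the optimised structures have O9-C1 measuring 1.43 Å at the reactant end of the path and O9-C1 measuring 1.96 Å at the transition state. The forecast of 1.95 Å for O9-C1 is 0.01 Å shorter than the calculated value and counts as a hit.

On the carbon-carbon side, the computed path has C4-C2 measuring 1.55 Å at the product end of the path and C4-C2 measuring 2.39 Å at the transition state. The forecast of 2.22 Å for C4-C2 is 0.17 Å shorter than the calculated value.

The path runs in one stage. By bond order is meant the Wiberg bond order in the IAO basis, by charge the IAO charge, at B3LYP-D3(BJ)/def2-SVP.

Now the atoms at the two ends of the breaking bond. The oxygen carries -0.33 e on O9 at the reactant end of the path and -0.43 e on O9 at the transition state. The carbon it is leaving carries -0.05 e on C1 at the reactant end of the path and -0.12 e on C1 at the transition state.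

What remains is the state of the ring at the top of the climb. The two bonds marked in the drawing stand as C4-C2 with a bond order of 0.31 and O9-C1 with a bond order of 0.40. The pair of new double bonds stands as C5-O9 with a bond order of 1.40 and C1-C3 with a bond order of 1.38. The pair of old double bonds stands as C4-C5 with a bond order of 1.52 and C3-C2 with a bond order of 1.48. C4-C2 has made 31% of its change in bond order, while O9-C1 has made 57% of its change in bond order. By this measure the event is less synchronous than the forecaster assumed, with bond breaking ahead of bond forming. The two forming and breaking bonds have made 44% of their change in bond order on average. The blind forecast that the transition state would be central holds: the transition state is central.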